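Let us start with what sits on the reacting atoms in `[CH:1]#[N+:2][CH2-:6].Fc1cc(F)cc(C[C:3]#[CH:4])c1>>Fc1cc(F)cc(C[C:3]2=[CH:4][CH:1]=[N:2][CH2:6]2)c1`. On the left, C1 carries one hydrogen and a triple bond to N2, and N2 bears the formal positive charge. N2 is also joined to C6, a methylene end with the formal negative charge. In the other molecule, C4 is the terminal carbon of the triple bond and keeps its hydrogen. Its neighbour C3 carries a methylene group, and that group links C3 to a benzene ring with two fluorine atoms.

So the chain C1, N2, C6 offers its two ends to C4 and C3. Two bonds form on the board: C1-C4 and C6-C3. The product as drawn carries a new ring of five atoms, and the fluorinated benzene ring hangs from it through the methylene link. We also note that C4-C3 and C1-N2 are each drawn triple on the left and double on the right.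

The step drawn here, read from left to right, is a 1,3-dipolar cycloaddition of a nitrile ylide to an alkyne.

We need two conventions on the board as we go on. For the energies, unless something else is named, an energy here is an electronic energy at B3LYP-D3(BJ)/def2-SVP in the gas phase and a barrier is counted from the complex of the two partners. For the bonds, by bond order is meant the Wiberg bond order in the IAO basis, by charge the IAO charge.

Now we walk along the path, and we keep our eyes on C1 with C4 and on C6 with C3: once 2% of the stretch of the path in which the bonds change lies behind, the electronic energy at B3LYP-D3(BJ)/def2-SVP in the gas phase has come to 6.4 kcal/mol above the complex of the two partners; C1-C4 measures 2.70 Å (bond order 0.07), C6-C3 measures 2.76 Å (0.05).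

Where along this stretch does the transition state lie?

The transition state is reached at 27% of the stretch of the path in which the bonds change.

Is that position early or late?

Early or late is judged here by the bond orders: on average the two forming bonds have come 21% of their way at the transition state (early under 40%, late over 60%), which makes it early; the place on the way, in per cent of the stretch, is a second measure.

The climb to that saddle point comes out as a barrier of 11.2 kcal/mol above the complex of the two partners, in electronic energy at B3LYP-D3(BJ)/def2-SVP in the gas phase. Beside it we set a barrier of 12.6 kcal/mol above the complex of the two partners, in electronic energy at ωB97M-V/def2-TZVP//B3LYP-D3(BJ)/def2-SVP in the gas phase.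

We have two new bonds on the board, and each of them has its own course along the path. Do C1-C4 and C6-C3 change together, or one after the other?

Along the path C6-C3 and C1-C4 change together.

Taking the bonds one at a time, C1-C4 reaches half of its change at 50% of the stretch of the path in which the bonds change, and C6-C3 reaches half of its change at 48% of that stretch.

Next we read C1-C4 and C6-C3 again: once 98% of the stretch of the path in which the bonds change lies behind, the electronic energy at B3LYP-D3(BJ)/def2-SVP in the gas phase has come to 76.0 kcal/mol below the complex of the two partners; C1-C4 measures 1.60 Å (bond order 1.03), C6-C3 measures 1.63 Å (0.96).

The path goes on beyond the point at 98% of that stretch: the energy there is still 12.3 kcal/mol above the minimum at the product end of the path. For the whole step the calculation gives a reaction energy of -88.3 kcal/mol between the minima at the two ends of the path, in electronic energy at B3LYP-D3(BJ)/def2-SVP in the gas phase.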